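The trifluoromethyl member: `CC(C)(C)[C:2]1=[CH:10][C@@H:3]2[O:11][C:1](=O)[C@@:5]1(C(F)(F)F)[CH:7]=[CH:8]2>>O=[C:1]=[O:11].CC(C)(C)[c:2]1[c:5](C(F)(F)F)[cH:7][cH:8][cH:3][cH:10]1`

The chloro member: `CC(C)(C)[C:2]1=[CH:10][C@@H:3]2[O:11][C:1](=O)[C@@:5]1(Cl)[CH:7]=[CH:8]2>>O=[C:1]=[O:11].CC(C)(C)[c:2]1[c:5](Cl)[cH:7][cH:8][cH:3][cH:10]1`

Taken from left to right as drawn, the one reaction is a retro-Diels-Alder loss of carbon dioxide from the bicyclic adduct of a 2-pyrone and an alkyne and so is the other.

Same in both, the trifluoromethyl member and the chloro member: one bicyclic molecule on the left-hand side, two molecules on the right-hand side. On the left, C3 and C5 are the bridgeheads, linked by three bridges of two atoms each. One bridge is C2 and C10, joined by a double bond, with a tert-butyl group on C2. One is C7 and C8, also joined by a double bond. The third is C1 and O11, with C1 also carrying a carbonyl oxygen, so this bridge is a cyclic ester link.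

On the right, C1, O11 and the carbonyl oxygen make up carbon dioxide. C2, C5, C7, C8, C3 and C10 make up a benzene ring.

Bonds gone: C5-C1 and C3-O11 both break. No new pair of atoms becomes bonded. O11-C1 rises to a double bond. C5-C7, C5-C2, C8-C3 and C3-C10, single on the left, gain double-bond character as bonds of the benzene ring. C7-C8 and C2-C10, double on the left, become bonds of that ring as well.

The one changed group sits on C5: a trifluoromethyl group in the trifluoromethyl member, a chlorine atom in the chloro member. On the left, C5 is an atom whose bond breaks, so the group stands directly on it. C3, the other bridgehead, is further off. On the right, the group is still on C5, next to C2 and opposite C3 in the ring.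

The four numbers rest on the structures optimised in the gas phase; two reaction energies within 1.0 kcal/mol of each other are too close to call; otherwise the more negative one is named as the lower; the four reaction energies are electronic energies, computed at B3LYP-D3(BJ)/def2-SVP; for both members the reaction energy is taken between the separate, relaxed molecules of the two sides, right-hand side less left-hand side.

In the gas phase the trifluoromethyl member shows a reaction energy of -46.2 kcal/mol, the chloro member one of -49.1 kcal/mol; the chloro member's reaction energy is the lower of the two, by 2.9 kcal/mol.

In a conductor-like polarizable continuum model of acetonitrile, -43.3 kcal/mol is computed as the reaction energy of the trifluoromethyl member, -45.9 kcal/mol as that of the chloro member; the chloro member's reaction energy is the lower of the two, by 2.6 kcal/mol.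

The difference, the chloro member's reaction energy less the trifluoromethyl member's, is what a formal exchange would cost or give: the chloro member's reaction forwards together with the trifluoromethyl member's backwards.

On going from the gas phase to the conductor-like model of acetonitrile the reaction energy of the trifluoromethyl member shifts by +2.9 kcal/mol, the one of the chloro member by +3.2 kcal/mol; the difference between the two changes by 0.3 kcal/mol, from -2.9 kcal/mol to -2.6 kcal/mol.

The count for this class covers 326 pairs built from 245 reactions: a pair's difference changes by a median of 0.3 kcal/mol, against 3.1 kcal/mol for a reaction energy alone, both as sizes; in eight pairs out of ten the change is 0.5 kcal/mol or less; 247 pairs can be ranked in the gas phase, and in the conductor-like model of acetonitrile the ranking is unchanged in 234, reversed in none and lost, as too close, in 13; this pair was itself counted.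

Looking ahead to the next pair of this class, no correction is applied: the difference in the gas phase is taken over in the conductor-like model of acetonitrile, and eight times out of ten that misses by 0.5 kcal/mol or less; the ranking is kept in 234 of 247 ranked pairs; single reaction energies are shifted at least twice as much, 3.1 kcal/mol against 0.3 kcal/mol in the median; the 0.5 kcal/mol reflects how the differences scatter, not how accurate the continuum model is.

Held against that rule, this pair's difference changes by 0.3 kcal/mol, within the rule's 0.5 kcal/mol; in the gas phase as in the conductor-like model of acetonitrile, the lower reaction energy belongs to the chloro member.

How often such an estimate holds was counted on some computed cases of the class; for further cases it may hold less often.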